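`CC[S+:8]([CH2:4][CH3:2])[CH-:5]c1cccc(C#N)c1`

Look at what surrounds the reacting atoms. S8 carries the formal positive charge and bears two ethyl groups and C5. C5, right next to it, carries the formal negative charge, one hydrogen and a benzene ring, and that ring has a cyano group meta to C5. Which ethyl group reacts? C4 is its methylene on S8, with two hydrogens, and C2 is its methyl end, with H2 and two further hydrogens. Count along the chain: C5, S8, C4, C2 and H2 are linked in that order, five atoms in a row. Here is the step as drawn: `CC[S+:8]([CH2:4][CH3:2])[CH-:5]c1cccc(C#N)c1>>[CH2:2]=[CH2:4].CC[S:8][CH2:5]c1cccc(C#N)c1`. As drawn, from left to right, this step is an alpha',beta elimination of a free sulfonium ylide over five centres, the ylide carbon taking the beta hydrogen, giving an alkene and a sulfide. Which bonds change? H2-C2 breaks and H2-C5 forms, and C4-S8 breaks as well. And what of the bond between the two ethyl carbons? C2-C4 rises to a double bond. What do you have at the end? You have two neutral molecules: ethene, `[CH2:2]=[CH2:4]`, made of C2 and C4, and the sulfide `CC[S:8][CH2:5]c1cccc(C#N)c1`, in which S8 is neutral and C5 is a neutral methylene group holding the former H2. One level throughout, B3LYP-D3(BJ)/def2-SVP, geometries and harmonic frequencies included; 298.15 K, an ideal gas at 1 atm; in this class one molecule passes through the saddle point; each barrier is taken from the reactant at its lowest located minimum. A Gibbs free energy of activation adds to the electronic barrier the changes in zero-point energy, thermal enthalpy and, times minus the temperature, entropy. This step's barrier: 15.0 kcal/mol in electronic energy, 13.2 kcal/mol in free energy; the correction is -1.8 kcal/mol. With 62 of the class's steps counted the median correction is -1.9 kcal/mol; four in five range from -2.4 kcal/mol to -1.3 kcal/mol; the step told here lies inside that range. Expect a further step's barrier in free energy to be its electronic barrier less 1.9 kcal/mol, with a margin of 0.6 kcal/mol, as in at least four of five counted steps of the class. Here: 15.0 kcal/mol less 1.9 kcal/mol leaves 13.1 kcal/mol, against 13.2 kcal/mol computed: 0.1 kcal/mol apart, inside the margin. B3LYP-D3(BJ)/def2-SVP puts this step's electronic barrier too low: on the same geometries ωB97M-V/def2-TZVP gives 24.6 kcal/mol.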